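`c1ccccc1C[O:1][C@H:11]1[C@H:3]([NH:10]C(=O)C)[C@H:2]([C@@H:8]([C@@H:6]([CH2:5]O)[O:9]1)[OH:4])[NH2:7]`

We start with the rings on the board: a saturated ring containing O9 and a benzene ring, joined by a chain that leaves C11, passes through O1 and reaches the benzene ring by way of a methylene carbon. Here is the molecule: `c1ccccc1C[O:1][C@H:11]1[C@H:3]([NH:10]C(=O)C)[C@H:2]([C@@H:8]([C@@H:6]([CH2:5]O)[O:9]1)[OH:4])[NH2:7]`

What happens here is a tetrahydropyran ring passing out of its chair. The atoms in play are C3-C11-O9-C6-C8-C2, and we walk around them, listing what each carries. C3 holds the acetylamino group through N10, C11 holds the benzyloxy group through O1, C6 holds the hydroxymethyl group through C5, C8 holds the hydroxyl group through O4, and C2 holds the free amino group through N7. Only O9 in this ring carries no group. Both geometries and energies were obtained with a neural network potential, OrbMol v2.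

The drawing gives us the connections and the stereocentres, and it leaves the shape to us. How do those groups stand at the start? What form does the ring reach at the end of the motion? How deep is the puckering at each point? How tall is the pass, and where does the end form sit against the start?

In the chair, N10 on C3 is equatorial, O1 on C11 is equatorial, C5 on C6 is equatorial, O4 on C8 is equatorial and N7 on C2 is equatorial. The two minima are a chair and a boat-like form. The ring's puckering amplitude reads 0.56 Å in the transition state, against 0.59 Å in the chair and 0.72 Å in the boat-like form.

The scale is gas-phase electronic energy, from the starting form, unless said otherwise. On the way up, the ring crosses a saddle point 6.6 kcal/mol above the start in electronic energy, and we read a barrier of 7.1 kcal/mol in free energy at 298 K, low modes after Grimme. The path was followed from a single starting conformer. The end lies 5.3 kcal/mol above the start in electronic energy. The potential approximates ωB97M-V/def2-TZVPD. The free energy of the step at 298 K comes to 5.5 kcal/mol. Turning around at the end form, we find a barrier of 1.3 kcal/mol in electronic energy for the way back. This is the first leg of a ring inversion; the way on to the other chair was not computed.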